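`COC(=O)C[C:9]#[N+:7][S-:8].CS[CH:1]=[CH2:5]>>COC(=O)C[C:9]1=[N:7][S:8][CH2:5][C@@H:1]1SC`

`COC(=O)C[C:9]#[N+:7][S-:8].NC(=O)[CH:1]=[CH2:5]>>COC(=O)C[C:9]1=[N:7][S:8][CH2:5][C@H:1]1C(N)=O`

The two reactions shown share their class: either one, taken from left to right as drawn, is a 1,3-dipolar cycloaddition of a nitrile sulfide to an alkene.

The two reactions differ at a single position: C1 bears a methylthio group, joined through its sulfur atom, in the methylthio member, and a carbamoyl group, joined through its carbonyl carbon, in the carbamoyl member. In each member the left-hand side holds two molecules. One is the nitrile sulfide, common to both members, in which C9 is triply bonded to N7; N7 carries a positive formal charge and S8 a negative one, and C9 also bears a methylene group linked to a methyl ester. The other is the alkene with the double bond C1-C5, in which C5 is a terminal methylene carbon. The right-hand side of each reaction is one molecule containing a five-membered ring. This ring runs through C9, N7, S8, C5 and C1. Two new bonds stand on the right-hand side: C9-C1 forms, and S8-C5 forms. C1-C5 drops to a single bond. C9-N7, drawn triple on the left-hand side, is drawn double on the right-hand side, and the formal charges on N7 and S8 are gone. The changed group stands directly on C1, one of the atoms whose bonds change: on the left-hand side C1 is a carbon of the double bond, and on the right-hand side it is a ring carbon bonded to C9 and C5.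

A difference of 1.0 kcal/mol or less is too close to call; above that, the lower reaction energy is the more negative or less positive one; the structures of reactants and products were optimised once, at B3LYP-D3(BJ)/def2-SVP, and their harmonic frequencies come from that level too; the reaction energies compared come from the single level B3LYP-D3(BJ)/def2-SVP, for the gas phase; for both members the reaction energy is taken between the separate, relaxed molecules of the two sides, right-hand side less left-hand side; in the free energies the temperature is 298.15 K and each molecule is an ideal gas at 1 atm; both reactions join two molecules into one; the entropy lost with the free motion of two molecules enters only the free energy, with a plus sign. The reaction energies in electronic energy are -48.6 kcal/mol (the methylthio member) and -51.9 kcal/mol (the carbamoyl member), so that the carbamoyl member lies 3.3 kcal/mol lower. In free energy, -30.8 kcal/mol is computed as the reaction energy of the methylthio member, -32.2 kcal/mol as that of the carbamoyl member; the difference comes to 1.4 kcal/mol, and the lower value belongs to the carbamoyl member. Run the carbamoyl member's reaction forwards and the methylthio member's backwards, on paper: the energy of that exchange is the carbamoyl member's reaction energy less the methylthio member's. The shifts from electronic energy to free energy are +17.8 kcal/mol (the methylthio member) and +19.7 kcal/mol (the carbamoyl member); the difference was -3.3 kcal/mol and becomes -1.4 kcal/mol: a change of 1.9 kcal/mol. In this class, where 1,131 pairs of 621 reactions are counted, the median shift of a reaction energy is 17.4 kcal/mol in size, the median change of a difference 0.7 kcal/mol; eight in ten differences change by 1.4 kcal/mol or less; a lower member is named in electronic energy in 879 pairs; in free energy that member stays lower in 802, gives way in none, and the call is too close in 77; that count includes this pair. In the case of one more pair from this class, the difference in free energy can be put equal to the one in electronic energy, a rule that is off by 1.4 kcal/mol or less eight times out of ten; the lower member stays the lower in 802 of 879 pairs that can be ranked; single reaction energies are shifted at least twice as much, 17.4 kcal/mol against 0.7 kcal/mol in the median; what is measured is the change of the kind of energy, not the error of the harmonic treatment. For this pair the rule is off by 1.9 kcal/mol, a miss outside the 1.4 kcal/mol that covers eight pairs in ten; and the carbamoyl member keeps the lower reaction energy from electronic energy to free energy.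

How often such an estimate holds was counted on some computed cases of the class; for further cases it may hold less often.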